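Of the two bonds this step has to make, which gets there ahead of the other? Let us put the reaction on the board: `FC(F)(F)C[C:2]#[CH:7].C[B:3](Cl)[Cl:4]>>C[B:3](Cl)/[CH:7]=[C:2](/CC(F)(F)F)[Cl:4]`. The step drawn here, read from left to right, is a haloboration of an alkyne, boron and the halogen adding to one side over four centres. Partner A is `[CH:7]#[C:2]CC(F)(F)F`, which bears C2 and C7, and partner B is `C[B:3](Cl)[Cl:4]`, which bears B3 and Cl4.

We read the structures. C7 is the alkyne end that keeps its hydrogen. C2 is the inner alkyne carbon, and it carries a methylene group with the trifluoromethyl group beyond it. B3 carries a methyl group and two chlorines, and one of those chlorines is Cl4. Two bonds form, C7-B3 and C2-Cl4. One breaks, B3-Cl4, and C7-C2 drops to a double bond. So Cl4 has to travel from boron to carbon. How long are these three bonds at the saddle point, and which partner gives up electrons on the way there?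

In the reactant, we start from a B3-Cl4 distance of 1.77 Å at the reactant end of the path. The optimised saddle point has C7-B3 at 1.70 Å and C2-Cl4 at 2.47 Å and B3-Cl4 at 1.98 Å at the transition state. We need a yardstick for comparing the new bonds: by bond order is meant the Wiberg bond order in the IAO basis, by charge the IAO charge, at B3LYP-D3(BJ)/def2-SVP. C7-B3 has made 62% of its change in bond order at the transition state, and C2-Cl4 has made 22% of its change in bond order. That answers our opening question: at the transition state, C7-B3 is further along than C2-Cl4. Where does this point lie along the path? The transition state is central.

Now for the flow of electrons. Partner A has given up 0.31 e of charge at the transition state, and partner B has taken up 0.31 e of charge at the transition state. On C2 we can follow it atom by atom, with -0.03 e on C2 at the reactant end of the path and 0.20 e on C2 at the transition state.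

Next come the energies, and we fix the convention: energies are given in enthalpy at ωB97M-V/def2-TZVP//B3LYP-D3(BJ)/def2-SVP in the gas phase and a barrier is counted from the separated molecules, unless something else is named. How high is the climb? The calculation gives a 19.0 kcal/mol barrier in enthalpy above the separated molecules at ωB97M-V/def2-TZVP//B3LYP-D3(BJ)/def2-SVP in the gas phase.

What does it cost to bend each partner into shape? The electronic distortion energy of partner A at B3LYP-D3(BJ)/def2-SVP in the gas phase, 15.6 kcal/mol, is smaller than that of partner B, 27.9 kcal/mol. For the whole balance in electronic energy, the 15.6 kcal/mol of electronic energy to distort partner A, the 27.9 kcal/mol of electronic energy to distort partner B and the electronic interaction energy of -28.6 kcal/mol between them add up to the barrier of 14.9 kcal/mol in electronic energy above the separated molecules at B3LYP-D3(BJ)/def2-SVP in the gas phase.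

Where does the step end? We close the board with a reaction energy that comes to -14.0 kcal/mol in enthalpy between the separate, relaxed molecules of the two sides at ωB97M-V/def2-TZVP//B3LYP-D3(BJ)/def2-SVP in the gas phase.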